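In `C=C(c1ccc(Br)cc1)/[CH:4]=[CH:5]\[CH:8]=[CH:3]/[CH3:6]>>C=C(c1ccc(Br)cc1)[CH2:4]/[CH:5]=[CH:8]\[CH:3]=[CH2:6]` the bond to be made is H6-C4 and the bond to be broken is H6-C6. The step drawn here, read from left to right, is a [1,5]-sigmatropic hydrogen shift.

The reactant is an open-chain triene. Its chain starts at an unlabelled terminal methylene carbon and continues through an unlabelled carbon bearing a bromophenyl group, then through C4, C5, C8 and C3, and it ends at the methyl carbon C6. The bromine stands para to the point where the ring joins the chain. Double bonds lie between the two unlabelled carbons, between C4 and C5, and between C8 and C3. Single bonds link them, so the three double bonds are conjugated. The C4-C5 double bond is drawn cis, with the aryl-bearing carbon and C8 on the same side. The C8-C3 double bond is also drawn cis, with C5 and C6 on the same side.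

H6 is one of the three hydrogens on C6, and C4 bears one hydrogen. These two carbons are the ends of the five-carbon stretch C6, C3, C8, C5, C4, and H6 passes from one end to the other. Along the stretch, C6-C3 rises to a double bond, C3-C8 drops to a single bond, C8-C5 rises to a double bond, and C5-C4 drops to a single bond. The bromophenyl group and the double bond between the unlabelled carbons are drawn alike on both sides.

New in the product is a methylene carbon at C4, which bears the former H6 and separates the aryl-bearing alkene from a diene. C6 is now the terminal methylene end of that diene, and its C8-C5 double bond is drawn cis.

Both barriers are electronic energies in the gas phase, counted from the reactant at its lowest located minimum, on geometries from B3LYP-D3(BJ)/def2-SVP. This step's barrier is 37.9 kcal/mol at B3LYP-D3(BJ)/def2-SVP and 39.3 kcal/mol at B3LYP-D3(BJ)/def2-TZVP: it moves by +1.4 kcal/mol. That move has a median of +1.4 kcal/mol in its class (502 steps computed alike) and runs from +0.7 kcal/mol to +1.9 kcal/mol in eight of ten: this step lies inside that span. What to allow for on a next step of this class computed alike: 0.7 kcal/mol around the barrier at B3LYP-D3(BJ)/def2-SVP with the class's median added, as in eight of ten or more of these steps. Tried on this step: 39.3 kcal/mol expected, 39.3 kcal/mol found at B3LYP-D3(BJ)/def2-TZVP: off by 0.0 kcal/mol, inside the allowance.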